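In `C=CC[N+:7](=[CH2:4])[O-:6].C1CC1[CH:8]=[CH2:3]>>C=CC[N:7]1[CH2:4][C@@H:8](C2CC2)[CH2:3][O:6]1`, two bonds have to be made, C4-C8 and O6-C3, while C4-N7 drops to a single bond and C8-C3 drops to a single bond. As drawn, from left to right, this step is a 1,3-dipolar cycloaddition of a nitrone to an alkene.

Start with the nitrone. N7 carries a formal positive charge and has three neighbours: C4, a methylene end joined to it by a double bond; O6, joined by a single bond and carrying the formal negative charge; and an allyl group, whose own carbon-carbon double bond is drawn unchanged on both sides of the arrow.

And the alkene? Its double bond is C8-C3, and it stands at the end of the molecule. C3 is a methylene end with two hydrogens. C8 bears one hydrogen and a cyclopropyl group, and that three-membered ring stands intact in the product as drawn.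

Which end goes to which? Read it off the labels: C4 of the nitrone joins C8, the carbon with the cyclopropyl group, and O6 joins C3, the methylene end. Is any bond broken outright? As drawn, none is: every atom keeps its old neighbours, and N7-O6 is drawn single on both sides of the arrow. At the saddle point the reacting atoms form a ring of five atoms, and the transition state is exo.

What is new in the product? A saturated five-membered ring has closed, holding nitrogen and oxygen side by side, and the formal charges are gone. N7 now bears the allyl group as a neutral nitrogen, and C8, with its cyclopropyl group, is a stereocentre.

Electronic energies in the gas phase, barriers from the separated molecules; both levels on geometries from B3LYP-D3(BJ)/def2-SVP. This step's barrier is 15.0 kcal/mol at M06-2X/def2-TZVP and 14.1 kcal/mol at ωB97M-V/def2-TZVP: it moves by -0.9 kcal/mol. In its class, 299 steps computed alike, the same change comes to -0.7 kcal/mol in the median and to between -1.3 kcal/mol and -0.2 kcal/mol in eight of ten: this step lies inside that span. Add the class's median to a barrier at M06-2X/def2-TZVP: in eight of ten or more of these steps the sum lay within 0.6 kcal/mol of the barrier at ωB97M-V/def2-TZVP; on a next step of the class allow for as much. Tried on this step: 14.3 kcal/mol expected, 14.1 kcal/mol found at ωB97M-V/def2-TZVP: off by 0.2 kcal/mol, inside the allowance.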